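The bonds that form and break come first in this step, which takes a rhodium alkene complex to a rhodium alkyl: `[RhH2+:6]<-1<-2(<-[CH:2](Cn3ncc4c(ncnc43)SCc3ccccc3)=[CH2:5]1)(<-[OH]C)<-[P:1](c1ccccc1)(c1ccccc1)CCC[P:3]2(c1ccccc1)c1ccccc1>>[RhH+:6]<-1(<-[P:3](c2ccccc2)(c2ccccc2)CCC[P:1]1(c1ccccc1)c1ccccc1)([C@@H:2](Cn1c2c(c(SCc3ccccc3)ncn2)cn1)[CH3:5])<-[OH]C`. C5-H6 forms, and Rh6-H6 and Rh6-C5 pass into an agostic contact. The origin of structures and energies is OrbMol v2, which is a neural network potential. At the start Rh6 bears bis(diphenylphosphino)propane and methanol. Beside these ligands, Rh6 carries a second hydride and the alkene C2-C5, whose C2 bears a methylene arm to a fused pyrazolopyrimidine with a benzylthio group on its pyrimidine ring. The step is a hydride shift from a cationic rhodium dihydride to the end carbon of a bound alkene. The complex is a singly charged cation, computed without a counterion. At the start the alkene is already lined up with the bond from Rh6 to H6.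

The forecaster saw the drawing, the type of step and a note on the start, and no number. The forecaster reasoned that an electron-poor cationic metal polarised the bound alkene and strongly activated the hydride, and that with only a little rotation and contraction needed, the barrier had to be low. It judged that the phenyl groups of the wide-biting diphosphine crowded the metal, and that giving up a coordination site ought to relieve some strain, although the new secondary alkyl brought bulk of its own. It counted the exchange of a metal-hydrogen bond and an alkene pi bond for a carbon-hydrogen bond and a metal-carbon sigma bond as favourable. It tempered that gain, as the unsaturated product was only partly supported by methanol, the remaining hydride and perhaps an agostic contact, and the secondary carbon was hindered. For the saddle point it pictured an early transfer with H6 still bridging and the Rh6-H6 bond stretched only modestly.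

OrbMol v2 approximates ωB97M-V/def2-TZVPD; a small network taught at this level on like steps corrected the electronic energies. Forms with the ligands rearranged were not computed. The scale is gas-phase electronic energy, from the starting form. The step climbs over an activation barrier of 1.8 kcal/mol. The barrier belongs to a single starting conformer. Against the forecast, for the barrier the guess came to 6.0 kcal/mol, 4.2 kcal/mol too high. The step ends 5.4 kcal/mol below its start, and it carries a barrier of 7.2 kcal/mol for the way back. For the end minus the start the forecast stood at -9.0 kcal/mol, 3.6 kcal/mol too low. In one direction, forward or back, the barrier lies near the method's error. The electronic energies include no zero-point energy, and a hydrogen moves in this step.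

Turning to the geometry, the migrating hydrogen is the atom to follow. Rh6-H6 is 1.57 Å at the start, 1.61 Å at the saddle and 1.86 Å at the end. The guess of 1.68 Å for Rh6-H6 in the transition structure ended up 0.07 Å too long. Rh6-C5 stands at 2.24 Å in the transition state, against 2.27 Å at the start and 2.33 Å at the end. Rh6-C2 goes from 2.17 Å at the transition state to 2.06 Å at the end. C2-C5 passes from 1.37 Å through 1.41 Å in the transition structure to 1.50 Å. At the end C5-H6 reads 1.18 Å. The drawing leaves it out, but at the end H6 and C5 are still held by Rh6, an agostic contact. The saddle-point length of C5-H6 is left out, as the method fixes it less well. Rh6-P1 stands at 2.35 Å in the transition state, against 2.38 Å at the start and 2.25 Å at the end, and Rh6-P3 is 2.32 Å at the transition state, against 2.27 Å at the start and 2.38 Å at the end. Just this step of the cycle was calculated.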